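`F[Si:5](F)(F)[CH2:9]/[CH:3]=[CH:7]/Cl>>F[Si:5](F)(F)[C@H:7](Cl)[CH:3]=[CH2:9]`

`F[Si:5](F)(F)[CH2:9]/[CH:3]=[CH:7]/c1cccnc1>>F[Si:5](F)(F)[C@@H:7](c1cccnc1)[CH:3]=[CH2:9]`

Read from left to right, both reactions drawn here are of one class: each is a 1,3-silyl shift of an allylsilane.

What stays the same in the chloro member and the 3-pyridyl member is the working part of each molecule. Each starting material is a three-carbon chain with a trifluorosilyl group at one end: Si5, carrying three fluorines, sits on the methylene carbon C9, and C9 is joined to C3, which has a double bond to C7. Each reaction has one molecule going in and one coming out, with no other partner drawn. The Si5-C7 bond forms and the Si5-C9 bond breaks. The silicon group leaves one end of the chain and lands on the other. The C3-C7 bond drops to a single bond, and the C9-C3 bond rises to a double bond. The one group that is changed sits directly on C7, an atom that gains a bond. The chloro member has a chlorine atom there, and the 3-pyridyl member has a pyridine ring, bound through its three position. In each product, C7 carries Si5, a hydrogen, the changed group and C3, and it is a stereocentre. C3 and C9 make up a vinyl group, with C9 as its methylene end.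

The kind of energy and the medium stay the same throughout: electronic energy, in the gas phase; the zero of both barriers is the reactant at its lowest located minimum; at 1.0 kcal/mol or less a gap counts as too close to call; both levels are asked on one set of geometries, optimised at B3LYP-D3(BJ)/def2-SVP.

At B3LYP-D3(BJ)/def2-SVP the calculation gives 50.8 kcal/mol for the chloro member and 47.6 kcal/mol for the 3-pyridyl member, a gap of 3.2 kcal/mol with the 3-pyridyl member as the lower.

At B3LYP-D3(BJ)/def2-TZVP one finds a barrier of 52.7 kcal/mol for the chloro member and of 50.2 kcal/mol for the 3-pyridyl member; the 3-pyridyl member's is the lower by 2.5 kcal/mol.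

The change from B3LYP-D3(BJ)/def2-SVP to B3LYP-D3(BJ)/def2-TZVP moves the chloro member's barrier by +1.9 kcal/mol and the 3-pyridyl member's by +2.6 kcal/mol; the gap, the 3-pyridyl member's barrier less the chloro member's, goes from -3.2 kcal/mol to -2.5 kcal/mol: a move of 0.7 kcal/mol.

Among 245 counted pairs that 186 reactions of the class form, the same change of level moves a barrier by 1.3 kcal/mol in the median and a pair's gap by 0.1 kcal/mol, sizes without sign; eight of ten gaps move by 0.4 kcal/mol or less; among the 158 pairs with a called gap at B3LYP-D3(BJ)/def2-SVP the order is the same at B3LYP-D3(BJ)/def2-TZVP for 149, the other way round for none and too close to call for 9; the count holds this pair too.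

When a further pair of the class is taken up, take the gap at B3LYP-D3(BJ)/def2-SVP as the estimate of the gap at B3LYP-D3(BJ)/def2-TZVP, usually to within 0.4 kcal/mol; against a gap's 0.1 kcal/mol, a barrier's own median move is 1.3 kcal/mol: twice as much or more; what is counted is how the change of level carries through a pair, not the error of either level.

For this pair the gap's move is 0.7 kcal/mol: beyond the 0.4 kcal/mol of eight in ten; and the order stands: the lower barrier is the 3-pyridyl member's at B3LYP-D3(BJ)/def2-SVP and at B3LYP-D3(BJ)/def2-TZVP.

How often such an estimate holds was counted on some computed cases of the class; for further cases it may hold less often.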